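Start with what sits at the reacting atoms in the reaction as drawn: `[CH:2]#[N+:9][O-:1].C/[N:4]=[CH:6]/CC(F)(F)F>>C[N:4]1[CH:2]=[N:9][O:1][C@@H:6]1CC(F)(F)F`. The step drawn here, read from left to right, is a 1,3-dipolar cycloaddition of a nitrile oxide to an imine.

The nitrile oxide is the bare parent: C2 carries one hydrogen and, beyond that, only its triple bond to N9. As drawn, N9 has the formal plus charge and O1, at the other end of the chain of three atoms, the formal minus charge. The imine is a small open-chain molecule. N4 carries a methyl group and a double bond to C6. C6 carries one hydrogen and a methylene group, and that methylene carries the trifluoromethyl group, so the three fluorines stand on the second carbon out from C6.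

Two bonds form, each joining one molecule to the other: C2-N4 and O1-C6. The carbon end of the nitrile oxide takes the imine nitrogen, and the oxygen end takes the imine carbon. C2-N9, a triple bond in the nitrile oxide, is drawn as a double bond in the product. N4-C6 drops to a single bond. N9-O1 is drawn as a single bond on both sides of the arrow.

Every atom of both partners ends up in the product, and nothing leaves. New in it is a five-membered ring of O1, N9, C2, N4 and C6, with the formal charges gone. N4 now bears three carbons, and C6 is a stereocentre, drawn with a defined configuration, bearing oxygen, nitrogen, hydrogen and the fluorinated chain.

Barriers from the separated molecules, in electronic energy, in the gas phase, on geometries optimised at B3LYP-D3(BJ)/def2-SVP. From B3LYP-D3(BJ)/def2-SVP to ωB97M-V/def2-TZVP this step's barrier goes from 9.0 kcal/mol to 13.1 kcal/mol: by +4.1 kcal/mol. The 57 steps of its class computed alike show +4.3 kcal/mol in the median for that change, eight of ten between +3.4 kcal/mol and +5.4 kcal/mol: this step lies inside that span. In eight of ten or more of these steps the class's median, added to the barrier at B3LYP-D3(BJ)/def2-SVP, gave the barrier at ωB97M-V/def2-TZVP to within 1.1 kcal/mol: on a next step of the class computed alike allow for that much. For this step too the sum came within the allowance: 13.3 kcal/mol, 0.2 kcal/mol from its barrier at ωB97M-V/def2-TZVP; taken as it is, the barrier at B3LYP-D3(BJ)/def2-SVP misses that at ωB97M-V/def2-TZVP by 4.1 kcal/mol; this step is one of the 57 steps counted.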